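The step as drawn is `[c:5]1c(OC[CH:2]=[CH2:9])ccc(c1[C@H](CC[C@H]1OC1(C)C)C)O>>[C@H](c1[c:5]2c(ccc1O)OC[C@@H:2]2[CH2:9])(C)CC[C@@H]1C(C)(O1)C`. In the reactant, C5 is the ring carbon with the unpaired electron. Its two ring neighbours carry the allyloxy oxygen on one side and the branched chain with the epoxide on the other. C2 is the inner carbon of the allyl double bond, and C9 is its terminal methylene. One new bond forms, C2-C5, and C9-C2 becomes single. In the product, the unpaired electron sits on C9. Read left to right, the step is a five-membered ring closure by an aryl radical on an allyl group.

From the structures one would expect a very reactive radical here. The forecaster reasoned that C5 had no delocalisation to lose on reaction. It expected an early transition state for so exothermic an addition. The forecaster argued that the short tether would add some cost over an unconstrained addition. It also thought the tether would keep the forming bond shorter than in an untethered addition. The remote epoxide and the phenol hydroxyl group should have almost no effect.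

In the calculation the new bond shows up as C2-C5 measuring 2.28 Å at the saddle point, with C9-C2 measuring 1.35 Å in the transition structure. On that first distance, the forecast of 2.26 Å for C2-C5 turned out 0.02 Å too short. For comparison, the reactant has C9-C2 measuring 1.32 Å at the path's start, against C9-C2 measuring 1.48 Å at the end of the path. The product also has C2-C5 measuring 1.53 Å at the path's product end.

Now the energies: barriers start from the path's first minimum, as gas-phase electronic energy. The source of both energies and geometries is OrbMol v2, which is a neural network potential. For this step the computation returns a barrier of 4.3 kcal/mol. The blind forecast of 5.5 kcal/mol for the barrier ended up 1.2 kcal/mol too high. The step finishes with a -29.7 kcal/mol reaction energy, from start to end of the path. One initial conformer lies behind the barrier. The potential imitates ωB97M-V in def2-TZVPD.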